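`C[C:6]#[N+:3][O-:5].FC(F)(F)Oc1ccc([C:8]#[N:1])cc1`

The question is which bonds change in this step, between which atoms, and how its barrier is to be read. Read off the structures, a methyl group sits on C6, N3 stands between C6 and O5, and C8 bears a benzene ring whose para position carries a trifluoromethoxy group: `C[C:6]#[N+:3][O-:5].FC(F)(F)Oc1ccc([C:8]#[N:1])cc1>>C[c:6]1[n:3][o:5][c:8](-c2ccc(OC(F)(F)F)cc2)[n:1]1`. As drawn, from left to right, this step is a 1,3-dipolar cycloaddition of a nitrile oxide to a nitrile. The molecule on the left is a nitrile oxide. C6 carries the methyl group and is triply bonded to N3, and N3 is bonded to O5. N3 has a formal positive charge and O5 a formal negative charge, so C6, N3 and O5 make up the dipole of the step. The other molecule is an aromatic nitrile. C8 is triply bonded to N1, N1 is a terminal atom with no further group, and C8 is attached to the benzene ring. The trifluoromethoxy group stands on that ring, para to C8, and none of its atoms is a reacting atom. Two bonds form. C6-N1 joins the carbon end of the dipole to the nitrogen of the nitrile, and O5-C8 joins the oxygen end of the dipole to the carbon of the nitrile. C6-N3, a triple bond in the nitrile oxide, drops to a double bond in the product. N1-C8, a triple bond in the nitrile, drops to a double bond there as well. N3-O5 is drawn as a single bond on both sides of the arrow. At the saddle point C6, N3, O5, C8 and N1 form a ring of five atoms. The product `C[c:6]1[n:3][o:5][c:8](-c2ccc(OC(F)(F)F)cc2)[n:1]1` is a new ring of carbon, nitrogen and oxygen atoms in which C6 bears the methyl group and C8 the substituted benzene ring, while N1, N3 and O5 bear no substituent and no formal charge. In this class two molecules meet at the saddle point; level, geometries and harmonic frequencies: B3LYP-D3(BJ)/def2-SVP; ideal gases, 298.15 K, 1 atm each; barriers count from the separated molecules. A Gibbs free energy of activation adds to the electronic barrier the changes in zero-point energy, thermal enthalpy and, times minus the temperature, entropy. 9.5 kcal/mol in electronic energy, 21.6 kcal/mol in free energy: a correction of +12.1 kcal/mol. Two molecules become one unit at the saddle point, so free motion turns into vibration: the entropy term alone comes to +11.9 kcal/mol. In the 56 reactions counted for this class the median correction is +12.7 kcal/mol, four in five from +11.7 kcal/mol to +13.6 kcal/mol; here it lies inside that range. What to try on a further reaction of the class: add 12.7 kcal/mol, allow a margin of 1.0 kcal/mol; at least four cases in five stayed inside that. For this reaction the sum is 22.2 kcal/mol, the computed barrier 21.6 kcal/mol: a gap of 0.6 kcal/mol, inside the margin.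

How often such an estimate holds was counted on some computed cases of the class; for further cases it may hold less often.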